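How much energy does it take to spring this small ring open?

I start from the drawing: `CC(C)C[C@@:6]1(C)[CH:8]=[CH:1][O:4]1>>CC(C)C/[C:6](C)=[CH:8]/[CH:1]=[O:4]`.

As drawn, from left to right, this step is a four-electron ring opening of a 2H-oxete.

I read the ring atom by atom. It holds C6, C8, C1 and O4, four atoms in all. C6 carries a methyl group and an isobutyl group. C1 and C8 each carry one hydrogen. One bond breaks, and that is O4-C6. O4-C1 rises to a double bond. C8-C6 rises to a double bond. C1-C8 drops to a single bond. So every bond of the ring changes, and the open chain ends with an aldehyde group at C1.

I fix my terms now: the charges are IAO charges and the bond orders are of Wiberg's kind, in the IAO basis, at B3LYP-D3(BJ)/def2-SVP.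

I have three questions. How long is the breaking bond at the saddle point? How far has each of the other three bonds moved by then? Where do the electrons of the breaking bond go?

I begin with O4-C6. The reactant has O4-C6 at 1.50 Å at the reactant end of the path, and the optimised saddle point has O4-C6 at 2.08 Å at the transition state. In the calculation, the same structure has an O4-C6 bond order of 0.43. Measured against the whole change, O4-C6 stands at 56% of its change in bond order.

Now the three bonds that stay. The saddle point carries an O4-C1 bond order of 1.37, a C8-C6 bond order of 1.18 and a C1-C8 bond order of 1.53.

Next I follow the electrons, atom by atom. O4 carries -0.39 e on O4 at the reactant end of the path, then -0.48 e on O4 at the transition state. C6 carries 0.26 e on C6 at the reactant end of the path, then 0.27 e on C6 at the transition state.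

Where does this structure lie between reactant and product, and is anything hiding along the way? The saddle point is central, and the path runs in one stage.

Now I can return to my opening question. Energies are given in electronic energy at ωB97X-D/def2-SVP//B3LYP-D3(BJ)/def2-SVP in the gas phase, unless something else is named, and a barrier is counted from the reactant at its lowest located minimum. The calculation puts the opening at a barrier of 27.5 kcal/mol in electronic energy above the reactant at its lowest located minimum at ωB97X-D/def2-SVP//B3LYP-D3(BJ)/def2-SVP in the gas phase.

What does a polar continuum do to that climb? Going from the gas phase to the SMD (solvation model based on density) continuum model of acetonitrile at B3LYP-D3(BJ)/def2-SVP, in electronic energy, lowers the barrier, counted from the reactant at its lowest located minimum, by 1.9 kcal/mol.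

Where does the step end? I close it with a -23.9 kcal/mol reaction energy in electronic energy between the separate, relaxed molecules of the two sides at ωB97X-D/def2-SVP//B3LYP-D3(BJ)/def2-SVP in the gas phase.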